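`N#CC/[CH:4]=[S+:1]/[O-:2].FC(F)(F)[C:6]#[CH:3]`

The bonds to make are C4-C3 and O2-C6, and the reaction as drawn is `N#CC/[CH:4]=[S+:1]/[O-:2].FC(F)(F)[C:6]#[CH:3]>>N#CC[C@H:4]1[S:1][O:2][C:6](C(F)(F)F)=[CH:3]1`. Note to self: read the labels slowly, they are easy to swap. On the left, C4 carries one hydrogen and the cyanomethyl group and is double-bonded to S1, and S1 carries O2. As drawn, S1 has the formal plus charge and O2 the formal minus charge. That gives a three-atom unit with C4 and O2 as its ends. The other partner is the alkyne: C3 is the terminal carbon with its hydrogen, and C6 is the inner carbon holding the trifluoromethyl group.

Joining C4 to C3 and O2 to C6 links the two ends of the three-atom unit to the two alkyne carbons, so a ring closes. Count it in the product: S1, O2, C6, C3, C4, five ring atoms as drawn. Orientation to remember: the terminal carbon C3 ends up on C4, and the carbon with the trifluoromethyl group ends up on O2.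

Now the bonds already there. C4-S1 is double on the left and drops to a single bond in the product. C3-C6 is triple on the left and double in the product, so the ring keeps one carbon-carbon double bond. S1 stays joined to O2, a single line on both sides of the drawing. The product has no formal charges, and S1 ends with two single bonds, to C4 and O2. C4 is now a stereocentre with four different substituents: S1, C3, the cyanomethyl group and hydrogen. The cyano and trifluoromethyl groups take part in no bond change as drawn. At the saddle point the reacting atoms form a ring of five atoms.

How high is the barrier to that ring, and does it differ from one setting to another?

No structure was relaxed in a solvent: each number there rests on single points at the gas-phase geometries and is set against the gas phase; energies are electronic, at B3LYP-D3(BJ)/def2-SVP, the barrier counted from the complex of the two partners; 0.5 kcal/mol or less counts as about the same. The calculation finds a barrier of 15.2 kcal/mol in the gas phase for this step. With the conductor-like model, acetonitrile raises the barrier by 0.6 kcal/mol; toluene raises it by 0.4 kcal/mol: the second counts as about the same as in the gas phase. With SMD, acetonitrile leaves the barrier unchanged to the tenth of a kcal/mol; toluene raises it by 0.1 kcal/mol: both count as about the same as in the gas phase. Between the conductor-like model and SMD the barrier differs most for acetonitrile: by 0.6 kcal/mol, SMD's being the lower. The charges are IAO charges. The labelled atoms are S1, O2, C3, C4 and C6, the ring atoms of the drawn product: at them C4-C3 and O2-C6 form, C4-S1 drops to a single bond, and C3-C6 goes from triple to double. The labelled atoms bear 0.40 e less charge, whatever its sign, at the transition state than at the reactant end of the path. Take 100 steps computed alike whose labelled atoms bear over 0.10 e less charge, signs aside, at the transition state: acetonitrile in the conductor-like model lowers the barrier in 31 of them, leaves it about the same in 36 and raises it in 33; this step is among the 33 with the higher barrier; in SMD acetonitrile leaves this step's barrier about the same. A basis as small as def2-SVP describes oxidised sulfur poorly. B3LYP-D3(BJ)/def2-SVP puts this step's gas-phase barrier too low: on the same geometries ωB97M-V/def2-TZVP gives 22.8 kcal/mol.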